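Which numbers can be quoted as the barrier of one saddle point, and what does each of them mean?

In `[CH:1]#[N+:4][CH2-:5].FC(F)(F)Oc1ccc([C:9]#[N:6])cc1>>FC(F)(F)Oc1ccc([C:9]2=[N:6][CH2:5][N:4]=[CH:1]2)cc1`, C1 carries one hydrogen and a triple bond to N4, N4 bears the positive formal charge, and C5 is a methylene end with the negative one. In the second molecule, C9 is the carbon of the cyano group and N6 is its nitrogen; C9 sits on a benzene ring that has a trifluoromethoxy group in the para position. As drawn, from left to right, this step is a 1,3-dipolar cycloaddition of a nitrile ylide to a nitrile. Two bonds form, C1-C9 and C5-N6. These new bonds close a ring through C1, C9, N6, C5 and N4.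

How high does the saddle point of this step stand? How far does that height move when the level of theory changes on the same geometries, and how far does it move when a continuum surrounds the molecules?

A height needs a convention. Unless something else is named, an energy here is an electronic energy at ωB97M-V/def2-TZVP on geometries from B3LYP-D3(BJ)/def2-SVP in the gas phase, and a barrier is counted from the separated molecules. On that convention, the calculation gives a barrier of 8.1 kcal/mol in electronic energy above the separated molecules at ωB97M-V/def2-TZVP//B3LYP-D3(BJ)/def2-SVP in the gas phase.

Now the level of theory, with the geometries held fixed. On the geometries optimised at B3LYP-D3(BJ)/def2-SVP, the saddle point's and those of the minima on both sides, the barrier in electronic energy above the separated molecules in the gas phase comes to 6.0 kcal/mol at B3LYP-D3(BJ)/def2-SVP, 7.7 kcal/mol at M06-2X/6-311+G(d,p), 4.9 kcal/mol at PBE0-D3(BJ)/def2-SVP, 6.4 kcal/mol at PBE0-D3(BJ)/def2-TZVP and 8.1 kcal/mol at ωB97M-V/def2-TZVP.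

Each comparison that comes next starts from the level that produced the geometries. First, going from B3LYP-D3(BJ)/def2-SVP to M06-2X/6-311+G(d,p)//B3LYP-D3(BJ)/def2-SVP, in electronic energy in the gas phase, raises the barrier, counted from the separated molecules, by 1.7 kcal/mol. Second, going from B3LYP-D3(BJ)/def2-SVP to PBE0-D3(BJ)/def2-SVP//B3LYP-D3(BJ)/def2-SVP, in electronic energy in the gas phase, lowers the barrier, counted from the separated molecules, by 1.1 kcal/mol. Third, going from B3LYP-D3(BJ)/def2-SVP to PBE0-D3(BJ)/def2-TZVP//B3LYP-D3(BJ)/def2-SVP, in electronic energy in the gas phase, moves the barrier, counted from the separated molecules, by 0.4 kcal/mol, which counts as about the same.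

The last question concerns the surrounding medium, and four continuum treatments answer it. Starting with one of them, going from the gas phase to a conductor-like polarizable continuum model of acetonitrile at B3LYP-D3(BJ)/def2-SVP, in electronic energy, raises the barrier, counted from the separated molecules, by 2.3 kcal/mol. Beside it, going from the gas phase to the SMD (solvation model based on density) continuum model of acetonitrile at B3LYP-D3(BJ)/def2-SVP, in electronic energy, raises the barrier, counted from the separated molecules, by 1.9 kcal/mol. Next, going from the gas phase to a conductor-like polarizable continuum model of toluene at B3LYP-D3(BJ)/def2-SVP, in electronic energy, raises the barrier, counted from the separated molecules, by 1.3 kcal/mol. Finally, going from the gas phase to the SMD (solvation model based on density) continuum model of toluene at B3LYP-D3(BJ)/def2-SVP, in electronic energy, moves the barrier, counted from the separated molecules, by 0.9 kcal/mol, which counts as about the same.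

Where does the step lead? The step shows a -56.0 kcal/mol reaction energy in electronic energy between the minima at the two ends of the path at B3LYP-D3(BJ)/def2-SVP in the gas phase. It also shows a -60.0 kcal/mol reaction energy in electronic energy between the minima at the two ends of the path at ωB97M-V/def2-TZVP//B3LYP-D3(BJ)/def2-SVP in the gas phase.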